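`COC(=O)[C:4]#[N+:5][N-:2]C.COC(=O)C[C:6]#[C:1]C`

Two bonds have to be made in this step, C4-C1 and N2-C6, and both can be read off the reaction as drawn: `COC(=O)[C:4]#[N+:5][N-:2]C.COC(=O)C[C:6]#[C:1]C>>COC(=O)C[c:6]1[n:2](C)[n:5][c:4](C(=O)OC)[c:1]1C`.

As drawn, from left to right, this step is a 1,3-dipolar cycloaddition of a nitrile imine to an alkyne.

One partner, `COC(=O)[C:4]#[N+:5][N-:2]C`, links the atoms C4, N5 and N2 in that sequence. C4 carries the ester group and is drawn with a triple bond to N5. N5 carries the formal positive charge. N2 carries the formal negative charge and bears a methyl group. The other partner, `COC(=O)C[C:6]#[C:1]C`, holds the triple bond C1-C6. C1 bears a methyl group, and C6 bears a methylene group that leads on to a further ester group. C4 and N2 are the two ends of the one partner, C1 and C6 the two ends of the other, so each new bond joins an end to an end.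

The drawn product, `COC(=O)C[c:6]1[c:1](C)[c:4](C(=O)OC)[n:5][n:2]1C`, carries a ring of five atoms. That ring runs through C4, N5, N2, C6 and C1. No atom is lost: all the atoms of both partners stand in the product. C4-N5 and C1-C6, each drawn as a triple bond in its partner, are ring bonds there.

What the drawing leaves open is the energy along the path, and for that the calculation is the source. The level is B3LYP-D3(BJ)/def2-SVP in the gas phase, the energies are given in electronic energy and a barrier is counted from the complex of the two partners, unless something else is named. The bond orders are of Wiberg's kind, in the IAO basis and the charges are IAO charges.

For the atom pairs C4 with C1 and N2 with C6, the point at 2% of the stretch of the path in which the bonds change has an electronic energy at B3LYP-D3(BJ)/def2-SVP in the gas phase of 9.6 kcal/mol above the complex of the two partners, with 2.55 Å for C4-C1 (bond order 0.08), 2.65 Å for N2-C6 (0.06).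

Where does the transition state lie? The transition state is reached at 20% of the stretch of the path in which the bonds change.

How high is the barrier? The calculation arrives at a barrier that comes to 12.5 kcal/mol above the complex of the two partners, in electronic energy at B3LYP-D3(BJ)/def2-SVP in the gas phase. Beside it stands a barrier that comes to 14.2 kcal/mol above the complex of the two partners, in electronic energy at ωB97M-V/def2-TZVP//B3LYP-D3(BJ)/def2-SVP in the gas phase.

How far have the two forming bonds changed at the transition state? The two forming bonds have made 16% of their change in bond order at the transition state, on average: by that measure (under 40% early, over 60% late) it is early; where it lies on the way, in per cent of the stretch, is another measure.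

The path has a single stage.

The bonds to read next are again C4-C1 and N2-C6. For these two bonds, the point at 98% of the stretch of the path in which the bonds change has an electronic energy at B3LYP-D3(BJ)/def2-SVP in the gas phase of 79.4 kcal/mol below the complex of the two partners, with 1.46 Å for C4-C1 (bond order 1.22), 1.48 Å for N2-C6 (1.13).

The point at 98% of that stretch is not the path's end: its energy stands 25.1 kcal/mol above the minimum at the product end of the path. In the calculation the step has a reaction energy of -104.5 kcal/mol between the minima at the two ends of the path, in electronic energy at B3LYP-D3(BJ)/def2-SVP in the gas phase.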